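`O=[C:9]=[CH:5]Br.C[CH:1]=[O:7]>>C[C@@H:1]1[C@@H:5](Br)[C:9](=O)[O:7]1`

`O=[C:9]=[CH:5]Br.COC(=O)[CH:1]=[O:7]>>COC(=O)[C@@H:1]1[C@@H:5](Br)[C:9](=O)[O:7]1`

Taken from left to right as drawn, each of the two reactions is a [2+2] cycloaddition of a ketene with a carbonyl compound to a beta-lactone.

The single change between the two: where the methyl member has a methyl group on C1, the methoxycarbonyl member has a methoxycarbonyl group, bound to C1 through its carbonyl carbon. On the left-hand side of each reaction stands the same ketene, `O=[C:9]=[CH:5]Br`, with bromine on C5 and the carbonyl oxygen on C9. Its partner is an aldehyde: `C[CH:1]=[O:7]` in the methyl member, `COC(=O)[CH:1]=[O:7]` in the methoxycarbonyl member, with C1 as the aldehyde carbon and O7 as its oxygen. On the right-hand side stands one molecule, the beta-lactone: `C[C@H:1]1[O:7][C:9](=O)[C@@H:5]1Br` for the methyl member, `COC(=O)[C@H:1]1[O:7][C:9](=O)[C@@H:5]1Br` for the methoxycarbonyl member. Each product contains a four-membered ring. That ring runs C1, C5, C9, O7 and back to C1. Two bonds are new in both reactions: C5-C1 and C9-O7. Two double bonds of the left-hand side are gone: C5-C9 drops to a single bond, and C1-O7 drops to a single bond. The changed group sits directly on C1, an atom whose bonds change, on each side of the reaction. Within the methoxycarbonyl group, the ester oxygens and the methyl on oxygen stand further off.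

The four numbers rest on the structures optimised at B3LYP-D3(BJ)/def2-SVP; what is compared throughout is the electronic reaction energy in the gas phase; right-hand side less left-hand side, taken between the separate, relaxed molecules of the two sides: that is either member's reaction energy; which member has the lower, that is the more negative, reaction energy is said only for differences above 1.0 kcal/mol.

At B3LYP-D3(BJ)/def2-SVP, -36.0 kcal/mol is computed as the reaction energy of the methyl member, -38.4 kcal/mol as that of the methoxycarbonyl member: a difference of 2.4 kcal/mol, and the methoxycarbonyl member lies lower.

The methyl member's reaction energy at B3LYP-D3(BJ)/def2-TZVP amounts to -30.7 kcal/mol, the methoxycarbonyl member's to -33.0 kcal/mol: a difference of 2.3 kcal/mol, and the methoxycarbonyl member lies lower.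

Run the methoxycarbonyl member's reaction forwards and the methyl member's backwards, on paper: the energy of that exchange is the methoxycarbonyl member's reaction energy less the methyl member's.

From B3LYP-D3(BJ)/def2-SVP to B3LYP-D3(BJ)/def2-TZVP, +5.3 kcal/mol is the shift of the methyl member's reaction energy and +5.4 kcal/mol that of the methoxycarbonyl member's; the difference between the two changes by 0.1 kcal/mol, from -2.4 kcal/mol to -2.3 kcal/mol.

From 357 reactions of this class 461 pairs were formed and counted: signs aside, the median is 6.2 kcal/mol for a reaction energy's shift and 0.4 kcal/mol for a difference's change, and 1.1 kcal/mol bounds the change in eight pairs out of ten; a lower member is named at B3LYP-D3(BJ)/def2-SVP in 393 pairs; at B3LYP-D3(BJ)/def2-TZVP that member stays lower in 382, gives way in none, and the call is too close in 11; the pairs counted for the class include this pair.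

For a pair of the class that was not counted, the difference at B3LYP-D3(BJ)/def2-TZVP can be put equal to the one at B3LYP-D3(BJ)/def2-SVP, a rule that is off by 1.1 kcal/mol or less eight times out of ten; the ranking is kept in 382 of 393 ranked pairs; one reaction energy alone shifts by 6.2 kcal/mol in the median, at least double the 0.4 kcal/mol of a difference; the counts compare one setting with the other and give no verdict on either level.

For this pair the rule is off by 0.1 kcal/mol, a miss within the 1.1 kcal/mol that covers eight pairs in ten; at B3LYP-D3(BJ)/def2-SVP as at B3LYP-D3(BJ)/def2-TZVP, the lower reaction energy belongs to the methoxycarbonyl member.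

How often such an estimate holds was counted on some computed cases of the class; for further cases it may hold less often.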